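Let us read the board from left to right: `C[C@H:9]1[CH:7]=[C:3](C=O)[CH2:8][C:2]1=[O:4]>>C/[CH:9]=[CH:7]/[C:3](C=O)=[CH2:8].[C-:2]#[O+:4]`. The reactant is a five-membered ring. C2 is the carbonyl carbon and carries O4. C9 stands on one side of C2 and bears a methyl group, while C8 stands on the other side and is a methylene. C3 sits next to C8, carries the formyl group and is double bonded to C7. On the right we have a carbon chain running from C9 through C7 and C3 to C8, with the methyl group and the formyl group where they were, and beside it carbon monoxide. As drawn, from left to right, this step is a cheletropic loss of carbon monoxide from a cyclic ketone to a diene. Two bonds break, C9-C2 and C8-C2. C7-C3 drops to a single bond, C9-C7 and C3-C8 each rise to a double bond, and C2-O4 rises to a triple bond.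

What would one look for from these structures alone? The forecaster reasoned that this step would pass through a single transition state with no intermediate, in one stage. It argued that the two breaking bonds would differ. A stretched C9-C2 should leave radical-like density on C9, and the methyl group should stabilize that density. The forecaster thought that the formyl group on C3 would stiffen the C8 end. So C9-C2 was expected to change ahead of C8-C2, within the same stage. The forecaster expected a high barrier, since two sigma bonds would break. The formyl group should lower that barrier somewhat by extending the conjugation. The forecaster reasoned that the reaction energy would be close to thermoneutral, so the transition state should sit around the middle of the path.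

Now we walk the path, and we fix our conventions: energies are given in electronic energy at B3LYP-D3(BJ)/def2-SVP in the gas phase, unless something else is named, and a barrier is counted from the minimum at the reactant end of the path. For the bonds, the charges are IAO charges and the bond orders are of Wiberg's kind, in the IAO basis. We put our finger on C9-C2 and C8-C2: 3% into the stretch of the path in which the bonds change, the electronic energy at B3LYP-D3(BJ)/def2-SVP in the gas phase stands at 17.8 kcal/mol above the minimum at the reactant end of the path; C9-C2 is 1.63 Å long (bond order 0.87), C8-C2 is 1.55 Å long (0.93).

Where does the transition state lie? The transition state lies at 61% of the stretch of the path in which the bonds change. The blind forecast that the transition state would be central holds: the two breaking bonds have made 59% of their change in bond order at the transition state, on average: by that measure (under 40% early, over 60% late) it is central; where it lies on the way, in per cent of the stretch, is another measure.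

How high is the saddle? The calculation gives a barrier of 50.2 kcal/mol in electronic energy above the minimum at the reactant end of the path at ωB97M-V/def2-TZVP//B3LYP-D3(BJ)/def2-SVP in the gas phase. Next to it comes a barrier of 47.2 kcal/mol in electronic energy above the minimum at the reactant end of the path at B3LYP-D3(BJ)/def2-SVP in the gas phase. The blind forecast of 48.0 kcal/mol for the barrier in electronic energy above the minimum at the reactant end of the path at B3LYP-D3(BJ)/def2-SVP in the gas phase lies 0.8 kcal/mol over the calculated value and counts as a hit.

Now the sequence at C2. C9-C2 is half changed at 45% of the stretch of the path in which the bonds change, and C8-C2 is half changed at 62% of that stretch. The blind forecast that C9-C2 would change before C8-C2 along the path has the numbers leaning for it: they put C9-C2 ahead, though not by enough on every measure for a firm call. As for the profile, the forecast that the path would run in one stage holds: the path has a single stage.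

On the other side of the saddle we look again at C9-C2 and C8-C2: 97% into the stretch of the path in which the bonds change, the electronic energy at B3LYP-D3(BJ)/def2-SVP in the gas phase stands at 32.8 kcal/mol above the minimum at the reactant end of the path; C9-C2 is 2.71 Å long (bond order 0.05), C8-C2 is 2.56 Å long (0.07). The point at 97% of that stretch is not the path's end: its energy stands 8.2 kcal/mol above the minimum at the product end of the path. The step comes out with a reaction energy of 24.6 kcal/mol in electronic energy between the minima at the two ends of the path at B3LYP-D3(BJ)/def2-SVP in the gas phase. In electronic energy at this level, the step lies further uphill than the forecaster's guess of close to thermoneutral.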